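What has to be made in `[CH2:2]=[NH+:6][CH2-:7].CCC/[CH:3]=[CH:1]/C>>CCC[C@@H:3]1[CH2:7][NH:6][CH2:2][C@H:1]1C`? Two new bonds, C2-C1 and C7-C3. What has to give way? Nothing is drawn as broken outright, yet C1-C3 drops to a single bond and C2-N6 drops to a single bond. The two new bonds close a ring of five atoms in `CCC[C@@H:3]1[CH2:7][NH:6][CH2:2][C@H:1]1C`, with N6 in the ring, the methyl group on C1 and the propyl group on C3.

The step drawn here, read from left to right, is a 1,3-dipolar cycloaddition of an azomethine ylide to an alkene.

Before any barrier is accepted, its source has to be named. The saddle point and the minima on both sides were optimised at B3LYP-D3(BJ)/def2-SVP in the gas phase. At that saddle point the reacting atoms form a ring of five atoms, and its shape is endo. Three questions stand open. How high is the saddle point? From which starting point is that height counted? And what does each other level give on these same structures?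

Unless something else is named, an energy here is an electronic energy at B3LYP-D3(BJ)/def2-SVP in the gas phase and a barrier is counted from the separated molecules.

So, how high? The calculation finds a 0.3 kcal/mol barrier above the separated molecules, in electronic energy at B3LYP-D3(BJ)/def2-SVP in the gas phase. That answer depends on a choice of zero, and a sceptic asks for the other one. What is the height if the count begins at the complex of the two partners? Counted there, the step has a 4.5 kcal/mol barrier above the complex of the two partners, in electronic energy at B3LYP-D3(BJ)/def2-SVP in the gas phase. Counted from the complex of the two partners the barrier in electronic energy at B3LYP-D3(BJ)/def2-SVP in the gas phase is 4.2 kcal/mol higher than counted from the separated molecules. One caution: in a basis of this size each partner borrows the other's basis functions once the two are close, which lowers the complex and the transition state by a few kcal/mol against the separated molecules (basis-set superposition).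

What lies at the far end of the step? The optimised structures give a reaction energy that comes to -64.2 kcal/mol between the separate, relaxed molecules of the two sides, in electronic energy at B3LYP-D3(BJ)/def2-SVP in the gas phase.

Now the other levels, each a single point on these same structures. The next one to question is B3LYP/def2-SVP. Its single points give a 7.5 kcal/mol barrier above the separated molecules, in electronic energy at B3LYP/def2-SVP//B3LYP-D3(BJ)/def2-SVP in the gas phase. What separates this number from the first one? At B3LYP-D3(BJ)/def2-SVP, in electronic energy, the D3(BJ) dispersion term lowers the barrier, counted from the separated molecules, by 7.2 kcal/mol. The far end of the step comes out as a reaction energy that comes to -57.0 kcal/mol between the separate, relaxed molecules of the two sides, in electronic energy at B3LYP/def2-SVP//B3LYP-D3(BJ)/def2-SVP in the gas phase.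

What, then, does ωB97X-D/def2-SVP make of the saddle point? Its single points give a 1.8 kcal/mol barrier above the separated molecules, in electronic energy at ωB97X-D/def2-SVP//B3LYP-D3(BJ)/def2-SVP in the gas phase. From B3LYP-D3(BJ)/def2-SVP to ωB97X-D/def2-SVP//B3LYP-D3(BJ)/def2-SVP the barrier, counted from the separated molecules, rises by 1.5 kcal/mol; both barriers are in electronic energy in the gas phase. The far end of the step comes out as a reaction energy that comes to -74.6 kcal/mol between the separate, relaxed molecules of the two sides, in electronic energy at ωB97X-D/def2-SVP//B3LYP-D3(BJ)/def2-SVP in the gas phase. One count is still open. That count brings a 5.8 kcal/mol barrier above the complex of the two partners, in electronic energy at ωB97X-D/def2-SVP//B3LYP-D3(BJ)/def2-SVP in the gas phase.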